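The question is how high the barrier of the step `CCO/[CH:4]=[CH:9]/[CH:3]=[CH:6]/COC[CH:1]=[CH2:8]>>CCO[C@H:4]1[CH2:8][C@H:1]2COC[C@H:6]2[CH:3]=[CH:9]1` stands and what its transition state looks like.

On seeing the structures, the forecaster reasoned that the ethoxy group on C4 would polarize the diene. As drawn, from left to right, this step is an intramolecular Diels-Alder reaction. The diene is the four-carbon chain C4, C9, C3, C6, with the ethoxy group on C4 at one end. The other end, C6, carries a tether of a methylene, an oxygen and a second methylene, and that tether ends at C1. C1 and C8 make up the terminal alkene, and C8 is its methylene end. Two bonds form, C6-C1 and C4-C8. C3-C9 rises to a double bond, and each of C6-C3, C9-C4 and C1-C8 drops to a single bond. The product carries a five-membered ring holding the oxygen, fused to a six-membered ring.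

The forecaster argued that C4 would become the more electron-poor end and that its bond to C8 would lag. It reasoned that C6 should reach toward C1 first as the nucleophilic end. The forecaster assumed that the tether would also pull C6 and C1 toward each other. The C6-C1 bond was expected to be clearly the shorter of the two at the transition state, and C4-C8 was expected to be the longer one. The forecaster judged that an alkene with no activating group would offer no strong complementary polarization to lower the barrier. It concluded that only the intramolecular arrangement and the mild donor would help. The forecaster pictured a central transition state with substantial but incomplete bond formation.

The height of the climb comes first. Energies are given in electronic energy at PBE0-D3(BJ)/def2-SVP//B3LYP-D3(BJ)/def2-SVP in the gas phase and a barrier is counted from the reactant at its lowest located minimum, unless something else is named. For this step the calculation gives a barrier of 19.6 kcal/mol above the reactant at its lowest located minimum, in electronic energy at PBE0-D3(BJ)/def2-SVP//B3LYP-D3(BJ)/def2-SVP in the gas phase. The blind forecast of 25.0 kcal/mol for the barrier in electronic energy above the reactant at its lowest located minimum at PBE0-D3(BJ)/def2-SVP//B3LYP-D3(BJ)/def2-SVP in the gas phase proved 5.4 kcal/mol too high. The step as a whole carries a reaction energy that comes to -39.9 kcal/mol between the reactant and the product, each at its lowest located minimum, in electronic energy at PBE0-D3(BJ)/def2-SVP//B3LYP-D3(BJ)/def2-SVP in the gas phase.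

Next comes the geometry of the saddle point, which has a cis ring fusion. The optimised structure has C6-C1 measuring 2.19 Å at the transition state. The forecast of 2.15 Å for C6-C1 proved 0.04 Å too short, which counts as a hit. At the other end of the diene stands C4-C8 measuring 2.22 Å. The forecast of 2.40 Å for C4-C8 proved 0.18 Å too long. As a yardstick, the path closes with C6-C1 measuring 1.55 Å at the product end of the path and C4-C8 measuring 1.53 Å.

Bond orders take the question further. The charges are IAO charges and the bond orders are of Wiberg's kind, in the IAO basis, at B3LYP-D3(BJ)/def2-SVP. The two new bonds show a bond order of 0.37 for C6-C1 at the transition state and a bond order of 0.37 for C4-C8. Along the diene chain stand a bond order of 1.42 for C3-C9, a bond order of 1.44 for C6-C3 and a bond order of 1.38 for C9-C4. The alkene comes in with a bond order of 1.49 for C1-C8. The step shows a synchronicity of 0.99 at the transition state. Along the path C6-C1 and C4-C8 change together, and the path has a single stage. The two forming bonds have made 37% of their change in bond order on average at the transition state. On the look of the transition state, the blind forecast that the transition state would be central does not hold: this is an early transition state. With the geometries unchanged, a better level, ωB97M-V/def2-TZVP, gives this step a barrier of 26.7 kcal/mol and a reaction energy of -34.7 kcal/mol.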